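`C1CC1[C@@H:7]([O:9][CH:8]=[CH2:3])[CH:1]=[CH2:4]`

A: Start with the ring in which the bonds change: C3, C8, O9, C7, C1, C4, six atoms in all. In `C1CC1[C@@H:7]([O:9][CH:8]=[CH2:3])[CH:1]=[CH2:4]` five of the six links already exist. The missing link is C3-C4, between the two methylene ends.

B: And what does the drawn product ask of each link?

A: C3-C4 forms. O9-C7 breaks. C8-O9 rises to a double bond, giving the aldehyde. C7-C1 rises to a double bond as well. C3-C8 drops to a single bond, and C1-C4 drops to a single bond. The result is `C1CC1/[CH:7]=[CH:1]\[CH2:4][CH2:3][CH:8]=[O:9]`.

B: The cyclopropyl group stands on C7 on both sides of the arrow, and its ring of three carbons is untouched as drawn. What shape does the reacting ring take at the saddle point?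

A: The optimised transition state has the six reacting atoms in a chair.

B: Then the open questions. How high is the barrier? And is there one number for it, or does the answer depend on how the energy of that same saddle point is evaluated?

A: A convention comes first: energies are given in electronic energy at ωB97M-V/def2-TZVP//B3LYP-D3(BJ)/def2-SVP in the gas phase, unless something else is named, and a barrier is counted from the reactant at its lowest located minimum.

B: Good. With that fixed, how high?

A: The calculation gives a 32.1 kcal/mol barrier in electronic energy above the reactant at its lowest located minimum at ωB97M-V/def2-TZVP//B3LYP-D3(BJ)/def2-SVP in the gas phase.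

B: The geometry came from another level. What does the same chair give when other levels are applied to it?

A: Side by side: keeping the structures of the saddle point and of the minima on both sides as B3LYP-D3(BJ)/def2-SVP gave them, the barrier in electronic energy above the reactant at its lowest located minimum in the gas phase is 26.5 kcal/mol at B3LYP-D3(BJ)/def2-SVP, 32.5 kcal/mol at M06-2X/6-311+G(d,p), 27.5 kcal/mol at PBE0-D3(BJ)/def2-TZVP, 31.8 kcal/mol at ωB97X-D/def2-TZVP and 32.1 kcal/mol at ωB97M-V/def2-TZVP.

B: Now take each against the geometry's own level. Which shift do you begin with?

A: With one of the hybrids in the list: in electronic energy in the gas phase, the change from B3LYP-D3(BJ)/def2-SVP to PBE0-D3(BJ)/def2-TZVP//B3LYP-D3(BJ)/def2-SVP moves the barrier, counted from the reactant at its lowest located minimum, by 1.0 kcal/mol, which counts as about the same.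

B: And the next one?

A: There, in electronic energy in the gas phase, the change from B3LYP-D3(BJ)/def2-SVP to ωB97X-D/def2-TZVP//B3LYP-D3(BJ)/def2-SVP raises the barrier, counted from the reactant at its lowest located minimum, by 5.3 kcal/mol.

B: One is left.

A: For that one, in electronic energy in the gas phase, the change from B3LYP-D3(BJ)/def2-SVP to M06-2X/6-311+G(d,p)//B3LYP-D3(BJ)/def2-SVP raises the barrier, counted from the reactant at its lowest located minimum, by 6.0 kcal/mol.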